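The forecaster could see the structures and the bonds that change. It could see no number of the calculation: no energy and no distance. What, then, can be read from the drawing, and what has to wait? The step as drawn is `C[C:5](=[O:1])[O:6][CH2:8][C@@H:3](C)c1ccc(C(F)(F)F)cc1>>C[C:5]([OH:1])=[O:6].C[C:3](c1ccc(C(F)(F)F)cc1)=[CH2:8]`. As drawn, from left to right, this step is an ester pyrolysis (syn elimination of an acid from a carboxylic or carbonic ester).

Start with the atoms. In the reactant, C5 carries a methyl group, the carbonyl oxygen O1 and the ester oxygen O6. From O6 the chain runs through the methylene carbon C8 to C3. C3 carries H3, a methyl group and a benzene ring, and the ring has a trifluoromethyl group in the para position. The drawing demands three changes at the core: H3-O1 forms, H3-C3 breaks and C8-O6 breaks. C3-C8 rises to a double bond, O6-C5 rises to a double bond and C5-O1 drops to a single bond. Following O1, C5, O6, C8, C3 and H3 round gives a ring of six atoms.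

From the structures alone, how high should the barrier be? The forecaster reasoned that a hydrogen on a tertiary benzylic carbon would lower the barrier. It reasoned that conjugation with the ring would stabilise the incipient double bond at C3. The para trifluoromethyl group was expected to counteract this only modestly. The forecaster inferred a free-energy barrier from these effects.

And what should the transition state look like? The forecaster pictured H3-C3 stretched and H3-O1 still long. The forecaster argued that bond breaking would be considerable with the acid not yet formed, and it concluded that the geometry would sit midway, a central transition state.

So much for the drawing. How high is the climb? A height needs a convention: the level is ωB97M-V/def2-TZVP//B3LYP-D3(BJ)/def2-SVP in the gas phase, the energies are given in free energy (low modes after Grimme, 1 atm) and a barrier is counted from the minimum at the reactant end of the path, unless something else is named. The calculation gives a 46.4 kcal/mol barrier at ωB97M-V/def2-TZVP//B3LYP-D3(BJ)/def2-SVP in the gas phase, in free energy (low modes after Grimme, 1 atm), above the minimum at the reactant end of the path. The blind forecast of 40.0 kcal/mol for the barrier in free energy (low modes after Grimme, 1 atm) above the minimum at the reactant end of the path at ωB97M-V/def2-TZVP//B3LYP-D3(BJ)/def2-SVP in the gas phase proved 6.4 kcal/mol too low.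

Where does the path end in energy? Next comes a 5.8 kcal/mol reaction energy at ωB97M-V/def2-TZVP//B3LYP-D3(BJ)/def2-SVP in the gas phase, in free energy (low modes after Grimme, 1 atm), between the minima at the two ends of the path. Is anything hiding between the two ends? The optimised structure has a single imaginary frequency of 1536i cm-1, and the path has a single stage.

Now the hydrogen, which has to be tracked from both sides. On the carbon side, the start is H3-C3 at 1.10 Å at the reactant end of the path, and the saddle point has H3-C3 at 1.36 Å at the transition state. The forecast of 1.35 Å for H3-C3 proved 0.01 Å too short, which counts as a hit. The oxygen that takes up the hydrogen ends with H3-O1 at 0.98 Å at the product end of the path, against H3-O1 at 1.26 Å at the transition state. The forecast of 1.25 Å for H3-O1 proved 0.01 Å too short, which counts as a hit. The third drawn bond goes from C8-O6 at 1.43 Å at the reactant end of the path to C8-O6 at 1.89 Å at the transition state.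

What actually moves in the imaginary mode? Of the stretching of the three forming and breaking bonds in the imaginary mode, H3-C3 makes up 51%; of the stretching of the three forming and breaking bonds in the imaginary mode, C8-O6 makes up 1%. Along the path H3-C3 and H3-O1 change together.

Lengths say where the atoms stand; how far the bonding has gone needs another measure: bond orders are Wiberg bond orders in the IAO basis and charges are IAO charges, at B3LYP-D3(BJ)/def2-SVP. The three drawn bonds show an H3-O1 bond order of 0.41 at the transition state, an H3-C3 bond order of 0.40 and a C8-O6 bond order of 0.46. The remaining ring bonds show a C3-C8 bond order of 1.28, an O6-C5 bond order of 1.43 and a C5-O1 bond order of 1.42. Has charge moved as well? The migrating hydrogen appears as H3 with a charge of 0.14 e at the reactant end of the path, then as H3 with a charge of 0.29 e at the transition state. The ester oxygen appears as O6 with a charge of -0.34 e at the reactant end of the path, then as O6 with a charge of -0.43 e at the transition state.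

One question remains: how far has each bond come on its way from one end to the other? H3-O1 stands at 51% of its change in bond order, H3-C3 stands at 58% of its change in bond order, and C8-O6 stands at 51% of its change in bond order. On average the three forming and breaking bonds stand at 53% of their change in bond order. The blind forecast that the transition state would be central holds: this is a central transition state.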